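How can `Clc1ccco1` and `C=CC(=O)OC` join, and how high is the barrier on each path?

Let us start with what the drawing shows. In `Cl[c:4]1o[cH:5][cH:9][cH:3]1` the chlorine sits on C4, right beside the ring oxygen, and C5 on the other side of that oxygen carries a hydrogen. C3 and C9 complete the ring of five atoms. In `COC(=O)[CH:6]=[CH2:2]` the ester group sits on C6, and C2 is the methylene end.

Two new bonds must form, one at C4 and one at C5, and the reacting atoms form a ring of six atoms at the transition state. That gives a fork. The ortho paths close C4-C6 and C5-C2. The meta paths close C4-C2 and C5-C6. In the same step C3-C9 rises to a double bond, C4-C3 drops to a single bond, C9-C5 drops to a single bond and C6-C2 drops to a single bond. Each pairing then goes by two names, endo and exo, giving four paths: endo ortho to `COC(=O)[C@H]1C[C@H]2C=C[C@]1(Cl)O2`, endo meta to `COC(=O)[C@@H]1C[C@]2(Cl)C=C[C@H]1O2`, exo ortho to `COC(=O)[C@@H]1C[C@H]2C=C[C@]1(Cl)O2` and exo meta to `COC(=O)[C@@H]1C[C@@]2(Cl)C=C[C@@H]1O2`.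

Before any energy, consider what a forecaster working from the structures would say. The forecaster reasoned that the chlorine on C4 would donate lone-pair density into the diene and push the largest coefficient of the filled orbital to C5. It reasoned that the ester group would withdraw from the double bond and put the largest coefficient of the empty orbital on C2. The best overlap should then join C5 to C2 and C4 to C6, and the meta paths should pay for giving up that match. The forecaster thought that the endo approach would gain from contact between the ester carbonyl and the developing alkene at C3 and C9, and it judged that the exo approach would lack this. The same ordering should appear in both the ortho and the meta family. The forecaster expected that the barriers would rise from endo ortho to exo ortho, then to endo meta, then to exo meta.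

Unless something else is named, an energy here is an electronic energy at ωB97M-V/def2-TZVP on geometries from B3LYP-D3(BJ)/def2-SVP in the gas phase, and a barrier is counted from the separated molecules. The blind forecast that the barriers would rise in the order the endo ortho path, the exo ortho path, the endo meta path and the exo meta path does not hold: in rising order of the barrier in electronic energy above the separated molecules at ωB97M-V/def2-TZVP//B3LYP-D3(BJ)/def2-SVP in the gas phase: the endo ortho path, 16.8 kcal/mol, and the endo meta path, 17.0 kcal/mol, about the same; the exo ortho path, 18.6 kcal/mol, and the exo meta path, 18.7 kcal/mol, about the same.

The two endo paths come next. The barrier in electronic energy above the separated molecules at ωB97M-V/def2-TZVP//B3LYP-D3(BJ)/def2-SVP in the gas phase of the endo meta path and that of the endo ortho path lie 0.2 kcal/mol apart, which counts as about the same. The endo ortho path and the endo meta path lie too close to name a winner. Turning to exo, the barrier in electronic energy above the separated molecules at ωB97M-V/def2-TZVP//B3LYP-D3(BJ)/def2-SVP in the gas phase of the exo ortho path lies 1.8 kcal/mol above that of the endo ortho path. Likewise, the barrier in electronic energy above the separated molecules at ωB97M-V/def2-TZVP//B3LYP-D3(BJ)/def2-SVP in the gas phase of the exo meta path lies 1.9 kcal/mol above that of the endo ortho path. Across the series the calculation has a range of 1.9 kcal/mol between the lowest and the highest value of the barrier in electronic energy above the separated molecules at ωB97M-V/def2-TZVP//B3LYP-D3(BJ)/def2-SVP in the gas phase in the series.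

What do the transition states look like? Take the endo pair, where the two new bonds differ in length. C4-C6 at the transition state of the endo ortho path, 2.35 Å, is longer than C5-C2, 1.95 Å, and C5-C6 at the transition state of the endo meta path, 2.30 Å, is longer than C4-C2, 1.98 Å. The exo pair comes next. C5-C2 at the transition state of the exo ortho path, 1.96 Å, is shorter than C4-C6, 2.37 Å, and C4-C2 at the transition state of the exo meta path, 2.00 Å, is shorter than C5-C6, 2.28 Å.

How far have the bonds come? The bond orders are of Wiberg's kind, in the IAO basis, at B3LYP-D3(BJ)/def2-SVP. For the endo pair, the two forming bonds have made 43% of their change in bond order on average at the transition state of the endo ortho path, and the two forming bonds have made 43% of their change in bond order on average at the transition state of the endo meta path. For the exo pair, the two forming bonds have made 43% of their change in bond order on average at the transition state of the exo ortho path, and the two forming bonds have made 44% of their change in bond order on average at the transition state of the exo meta path. Within the ortho paths, at the transition state of the endo ortho path, C5-C2 is further along than C4-C6, and at the transition state of the exo ortho path, C5-C2 is further along than C4-C6. The transition state is central in all four paths. A last question on these structures is how evenly the two new bonds grow. In rising order of the synchronicity at the transition state: the endo ortho path, 0.73, and the exo ortho path, 0.74, about the same; the endo meta path, 0.80, and the exo meta path, 0.82, about the same.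

What lies past each saddle point? The endo ortho path shows a reaction energy of -17.0 kcal/mol in electronic energy between the separate, relaxed molecules of the two sides at ωB97M-V/def2-TZVP//B3LYP-D3(BJ)/def2-SVP in the gas phase on the endo ortho path. The endo meta path shows a reaction energy of -17.9 kcal/mol in electronic energy between the separate, relaxed molecules of the two sides at ωB97M-V/def2-TZVP//B3LYP-D3(BJ)/def2-SVP in the gas phase on the endo meta path. The exo ortho path shows a reaction energy of -16.0 kcal/mol in electronic energy between the separate, relaxed molecules of the two sides at ωB97M-V/def2-TZVP//B3LYP-D3(BJ)/def2-SVP in the gas phase on the exo ortho path. The exo meta path shows a reaction energy of -17.2 kcal/mol in electronic energy between the separate, relaxed molecules of the two sides at ωB97M-V/def2-TZVP//B3LYP-D3(BJ)/def2-SVP in the gas phase on the exo meta path.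

One last set of barriers comes from the method that made the geometries. The endo ortho path has a barrier of 12.6 kcal/mol in electronic energy above the separated molecules at B3LYP-D3(BJ)/def2-SVP in the gas phase on the endo ortho path. The endo meta path has a barrier of 13.2 kcal/mol in electronic energy above the separated molecules at B3LYP-D3(BJ)/def2-SVP in the gas phase on the endo meta path. The exo ortho path has a barrier of 14.1 kcal/mol in electronic energy above the separated molecules at B3LYP-D3(BJ)/def2-SVP in the gas phase on the exo ortho path. The exo meta path has a barrier of 15.1 kcal/mol in electronic energy above the separated molecules at B3LYP-D3(BJ)/def2-SVP in the gas phase on the exo meta path.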